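Hydrogen is the sole substituent at the reacting atoms of `[CH:4]#[N+:1][NH-:6].[CH2:7]=[O:9]>>[CH:4]1=[N:1][NH:6][CH2:7][O:9]1`. As drawn, from left to right, this step is a 1,3-dipolar cycloaddition of a nitrile imine to a carbonyl group. In `[CH:4]#[N+:1][NH-:6]`, C4 bears one hydrogen and a triple bond to N1; N1 carries the formal positive charge and is singly bonded to N6, which has one hydrogen and the formal negative charge. In `[CH2:7]=[O:9]`, C7 bears two hydrogens and a double bond to O9, the terminal oxygen with no substituent. Two bonds form: C4-O9 forms at one end of the three-atom chain and N6-C7 forms at the other. C4-N1 drops to a double bond, and O9-C7 drops to a single bond. The product `[CH:4]1=[N:1][NH:6][CH2:7][O:9]1` is a five-membered ring, neutral at N1 and at N6. One level serves throughout, B3LYP-D3(BJ)/def2-SVP, and the energies are electronic; the geometries are those optimised in the gas phase, and a solvent model enters by single-point energies on them; as its zero a barrier has the separated molecules. For this step the calculation gives a barrier of 3.2 kcal/mol in the gas phase and of 4.2 kcal/mol in a conductor-like polarizable continuum model of toluene, and the shift is +1.0 kcal/mol. Looking at all 54 counted steps of this class, this change of medium moves the barrier by +1.6 kcal/mol in the median; +1.0 kcal/mol to +2.1 kcal/mol covers eight of ten steps; this step is one of the counted; it lies at the lower edge of that span. As for a further step of this class, to get the barrier in the conductor-like model of toluene, add 1.6 kcal/mol to the one in the gas phase; the margin that goes with the estimate is 0.6 kcal/mol, the farthest that the span runs from its median; the margin is as wide as the shift scatters in the class and says nothing of a model's accuracy. This step's barrier by the rule is 3.2 kcal/mol plus 1.6 kcal/mol, which is 4.8 kcal/mol; computed in the conductor-like model of toluene, the barrier is 4.2 kcal/mol; the two lie 0.6 kcal/mol apart, inside the margin; the barrier in the gas phase, left as it is, lies 1.0 kcal/mol from the value computed in the conductor-like model of toluene.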